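The groups at the reacting atoms can be read off the reaction as drawn, `CC[C:4](C)=[N+:5]=[N-:7].CO[CH:1]=[CH2:6]>>CC[C@@:4]1(C)[N:5]=[N:7][CH2:6][C@H:1]1OC`. The step drawn here, read from left to right, is a 1,3-dipolar cycloaddition of a diazo compound to an alkene. In the diazo compound `CC[C:4](C)=[N+:5]=[N-:7]`, C4 carries an ethyl group, a methyl group and no hydrogen, and a double bond joins it to N5. N5 bears the formal positive charge and is joined in turn to N7, the end of the chain, which bears the formal negative charge. In the alkene `CO[CH:1]=[CH2:6]`, C1 carries a methoxy group, attached through its oxygen, and one hydrogen, while C6 is a methylene end with two hydrogens and no other substituent. The labels pair the atoms of the two molecules: the substituted carbon of the diazo compound meets the methoxy-bearing carbon, and the end nitrogen meets the methylene carbon. Two bonds form, C4-C1 and N7-C6. At the transition state, the reacting atoms C4, N5, N7, C6 and C1 make up a ring of five atoms. C4-N5 drops to a single bond, and C1-C6 drops to a single bond. The product `CC[C@@:4]1(C)[N:5]=[N:7][CH2:6][C@H:1]1OC` contains a new ring of five atoms, with a nitrogen-nitrogen double bond inside it and no formal charge left on either nitrogen. In that ring, C4 keeps its ethyl and methyl groups and C1 keeps its methoxy group and its hydrogen. Both of these carbons are stereocentres, each drawn with a defined configuration.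

Counted from the separated molecules: electronic energies, gas phase, geometries from B3LYP-D3(BJ)/def2-SVP throughout. Between B3LYP-D3(BJ)/def2-SVP and ωB97M-V/def2-TZVP this step's barrier moves by +3.5 kcal/mol: from 13.5 kcal/mol to 17.0 kcal/mol. Over 633 steps of the class, computed alike, that change has a median of +4.0 kcal/mol; its middle eight tenths run from +3.2 kcal/mol to +5.8 kcal/mol: this step lies inside that span. A next step of this class computed alike: its barrier at B3LYP-D3(BJ)/def2-SVP plus the class's median, give or take 1.8 kcal/mol, is what to expect at ωB97M-V/def2-TZVP: it held in eight of ten or more of these steps. For this step the sum is 17.5 kcal/mol and the barrier at ωB97M-V/def2-TZVP 17.0 kcal/mol: 0.5 kcal/mol apart, within the allowance.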